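In `CCC/[CH:1]=[CH:5]/[CH2:8][O:9][C:3](SC)=[S:6]>>CCC[C@H:1]([CH:5]=[CH2:8])[S:6][C:3](SC)=[O:9]`, the bond S6-C1 has to be made and the bond O9-C8 has to be broken. As drawn, from left to right, this step is a [3,3] rearrangement of an O-allylic thiono compound to the S-allylic thiolo compound, drawn as one step. In the reactant, C1 carries a propyl group and one hydrogen and is doubly bonded to C5. C5 carries one hydrogen and is joined to the methylene carbon C8, and the propyl group and C8 stand trans across the double bond as drawn. C8 is bonded to O9, and O9 to C3, the carbon of a thiocarbonyl group with S6 as its doubly bonded sulfur; C3 also bears a methylthio group. In the product, C1 is a stereocentre of defined configuration as drawn, bearing the propyl group, one hydrogen, C5 and S6. C5-C1 drops to a single bond and C8-C5 rises to a double bond. C8 is now the methylene end of a vinyl group attached to C1. At C3, S6-C3 drops to a single bond and C3-O9 rises to a double bond. The product has a carbonyl group bonded to two sulfur atoms, S6 and the sulfur of the methylthio group. The two levels differ in how the energy is computed, not in the structures: the geometries are those of B3LYP-D3(BJ)/def2-SVP; all energies are electronic energies in the gas phase; by reaction energy is meant the difference between the reactant and the product, each at its lowest located minimum. At B3LYP-D3(BJ)/def2-SVP this step's reaction energy is -11.0 kcal/mol; at B3LYP-D3(BJ)/def2-TZVP it is -13.0 kcal/mol; that is a shift of -2.0 kcal/mol. For this class (367 counted steps), the median shift is -2.3 kcal/mol and eight of ten fall between -2.7 kcal/mol and -1.8 kcal/mol; this step is among those counted and lies inside that span. With a further step of this class in hand, take 2.3 kcal/mol off the value at B3LYP-D3(BJ)/def2-SVP, and the result estimates that step's reaction energy at B3LYP-D3(BJ)/def2-TZVP, with a margin of 0.5 kcal/mol (how far that span reaches from its median); the margin is on the shift between the two levels alone, not on how accurate either level is. For this step the rule yields -11.0 kcal/mol less 2.3 kcal/mol, that is -13.3 kcal/mol, where B3LYP-D3(BJ)/def2-TZVP gives -13.0 kcal/mol; the two values lie 0.3 kcal/mol apart, inside the margin; if the 2.3 kcal/mol is left out, the gap comes to 2.0 kcal/mol.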